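I start with the drawing. The methyl member is `C/[N:1]=[N+:8](\C)[N-:7]C.C[CH:3]=[CH2:2]>>C[N:1]1[N:8](C)[N:7](C)[C@@H:3](C)[CH2:2]1`. The three-nitrogen partner `C/[N:1]=[N+:8](\C)[N-:7]C` has a methyl group on each of N1, N8 and N7. N8 carries the formal positive charge, N7 the formal negative one. The alkene `[CH2:2]=[CH:3]C` has a bare methylene end at C2 and the varied group on C3. Two bonds form, N1-C2 and N7-C3, and C2-C3 and N1-N8 each drop to a single bond. A five-membered ring closes. I fix that before anything else.

Now the one change. In the cyanomethyl member the alkene is `[CH2:2]=[CH:3]CC#N`. The group on C3 is now cyanomethyl. C3 gains a bond in this step, so the change stands right on a reacting atom. A methylene carbon joins C3, and the cyano group sits one carbon away from C3.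

What would one guess from that alone? The forecaster reasoned that three methyl groups on nitrogen would make the dipole electron-rich. It expected the alkene's ability to accept electron density to govern the barrier. The forecaster thought the methyl group would donate weakly. It argued that the cyano group could not conjugate with the double bond from its position. It expected an inductive pull to make C3 a slightly better acceptor. The forecaster concluded that the cyanomethyl member would have the lower barrier, by a small margin.

Now the energies. What follows is electronic energy at ωB97M-V/def2-TZVP on geometries from B3LYP-D3(BJ)/def2-SVP in the gas phase wherever nothing else is named, with each barrier counted from the separated molecules. Direction of the effect: the blind forecast that the cyanomethyl member would have the lower barrier holds: the barrier in electronic energy above the separated molecules at ωB97M-V/def2-TZVP//B3LYP-D3(BJ)/def2-SVP in the gas phase for the methyl member, 20.6 kcal/mol, is higher than that for the cyanomethyl member, 17.2 kcal/mol. The blind forecast of 1.5 kcal/mol for the gap by which the cyanomethyl member would lie below the other, both barriers taken in electronic energy above the separated molecules at ωB97M-V/def2-TZVP//B3LYP-D3(BJ)/def2-SVP in the gas phase, came out 1.9 kcal/mol too small, which counts as a hit. In the calculation, the barrier in electronic energy above the separated molecules at ωB97M-V/def2-TZVP//B3LYP-D3(BJ)/def2-SVP in the gas phase of the methyl member lies 3.4 kcal/mol above that of the cyanomethyl member.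

I turn to the transition states. Bond orders are Wiberg bond orders in the IAO basis, at B3LYP-D3(BJ)/def2-SVP. The varied group stands on C3. The bond I ask about now is N7-C3. The two members are about the same in the N7-C3 distance, the mean share of their change in bond order that the two forming bonds have made and the synchronicity, all at the transition state. That leaves N1-C2, at the methylene end. N1-C2 at the transition state of the methyl member, 2.10 Å, is longer than that bond at the transition state of the cyanomethyl member, 2.05 Å.

Next I take each member on its own. N7-C3 at the transition state of the methyl member, 2.14 Å, is longer than N1-C2, 2.10 Å. As for progress, at the transition state of the methyl member, N1-C2 and N7-C3 are about equally far along. I put both questions to the other member too. N1-C2 at the transition state of the cyanomethyl member, 2.05 Å, is shorter than N7-C3, 2.13 Å. On progress, at the transition state of the cyanomethyl member, N1-C2 and N7-C3 are about equally far along.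

Where on the path do these points stand? The transition state is central in both members.

Then the far end of the step, the closed ring. The reaction energy in electronic energy between the separate, relaxed molecules of the two sides at ωB97M-V/def2-TZVP//B3LYP-D3(BJ)/def2-SVP in the gas phase for the cyanomethyl member, -37.1 kcal/mol, is lower than that for the methyl member, -32.5 kcal/mol.

One more pair of barriers remains for me to read. The barrier in electronic energy above the separated molecules at B3LYP-D3(BJ)/def2-SVP in the gas phase for the methyl member, 15.9 kcal/mol, is higher than that for the cyanomethyl member, 12.1 kcal/mol.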